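What happens, bond by bond, in the step `C/[CH:5]=[CH:7]/[CH:3]=[CH:8]\[C:6](C1CC1)=[C:4]=O>>C[C@@H:5]1[CH:7]=[CH:3][CH:8]=[C:6](C2CC2)[C:4]1=O`? How much of the new carbon-carbon bond stands at the transition state, and what does reaching that point cost?

The step drawn here, read from left to right, is a six-electron ring closure of a dienylketene to a cyclohexa-2,4-dienone.

The answer starts from the drawn structures. On the left, an open chain runs from C5, which carries the methyl group, through C7, C3, C8 and C6 to C4, the central carbon of the ketene unit, which carries the oxygen. C6 carries the cyclopropyl group, directly next to C4. The product holds a six-membered ring. To reach it, C4-C5 forms between the two ends of the chain. C7-C5, C8-C3 and C4-C6 each drop to a single bond, while C3-C7 and C6-C8 each rise to a double bond. C5 ends up as a ring carbon bearing the methyl group and a hydrogen. Three questions are open. How far has the new bond come at the transition state? Where do the shifting double bonds stand at that point? Does charge move between C4 and C5?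

The calculation locates a saddle point with a single imaginary frequency of 415i cm-1. Bond orders are Wiberg bond orders in the IAO basis and charges are IAO charges, at B3LYP-D3(BJ)/def2-SVP. The closing bond shows a C4-C5 distance of 2.23 Å at the transition state and a bond order of 0.26 for C4-C5. For comparison, the finished ring has a C4-C5 distance of 1.54 Å at the product end of the path. C4-C5 has made 26% of its change in bond order at the transition state, and the transition state is early.

Now the chain. C6-C8 and C3-C7 are double on the right-hand side of the drawing, and the saddle point has a bond order of 1.26 for C6-C8 at the transition state and a bond order of 1.27 for C3-C7. C4-C6, C8-C3 and C7-C5 are double on the left-hand side, and here the saddle point has a bond order of 1.43 for C4-C6, a bond order of 1.56 for C8-C3 and a bond order of 1.57 for C7-C5. Along the path the bonds change in one stage.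

Next, the charges at the two ends of the new bond. C4 carries a charge of 0.43 e on C4 at the reactant end of the path and then a charge of 0.38 e on C4 at the transition state. C5 carries a charge of -0.12 e on C5 at the reactant end of the path and then a charge of -0.15 e on C5 at the transition state.

What does the step cost? Barriers are counted from the reactant at its lowest located minimum; unless something else is named they are given in electronic energy, in the gas phase, at ωB97M-V/def2-TZVP//B3LYP-D3(BJ)/def2-SVP. The climb to the saddle point comes out as a barrier of 11.8 kcal/mol in electronic energy above the reactant at its lowest located minimum at ωB97M-V/def2-TZVP//B3LYP-D3(BJ)/def2-SVP in the gas phase. Where does the step end? For the closed ring, the calculation arrives at a reaction energy of -27.7 kcal/mol in electronic energy between the separate, relaxed molecules of the two sides at ωB97M-V/def2-TZVP//B3LYP-D3(BJ)/def2-SVP in the gas phase.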